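What actually happens to the atoms in `C/[N+:6]([CH2-:7])=[CH:8]/C#N.C1CC1[CH:9]=[CH2:4]>>C[N:6]1[CH2:7][CH2:4][C@H:9](C2CC2)[C@@H:8]1C#N`, and how high is the barrier of this step?

Let us start with the bonds. C8-C9 and C7-C4 have to be made, and each is a new bond between the two partners. C9-C4 drops to a single bond. Nothing has to be broken outright.

Now look at the two partners. The first molecule drawn is an azomethine ylide: N6 carries a methyl group and a formal positive charge, C7 is a methylene end with a formal negative charge, and N6 is drawn with a double bond to C8, which bears the cyano group and one hydrogen. So the reacting stretch of this partner is three atoms long, C7, N6 and C8, and its two ends are C7 and C8. The second molecule is an alkene with two reacting carbons: C9 carries the cyclopropyl group and one hydrogen, and C4 is the bare methylene end.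

Each end of the three-atom stretch meets one alkene carbon. C8 pairs with C9, so the carbon with the cyano group ends up next to the carbon with the cyclopropyl group. C7 pairs with C4, so the two methylene carbons end up as neighbours.

Walk round the drawn product and you meet N6, C7, C4, C9 and C8, and then N6 again: a five-membered ring with nitrogen in it, a pyrrolidine. N6 now has three single bonds, to the methyl group, C7 and C8, and it carries no formal charge. The cyano group stays on C8 and the cyclopropyl group stays on C9, with its three-membered ring intact. The product is drawn with a defined configuration at C8 and at C9, the two ring carbons that carry substituents. The saddle point of this step has the exo shape.

Each number in a solvent rests on single points at the gas-phase geometries, in electronic energy at B3LYP-D3(BJ)/def2-SVP, and is set against the gas phase; the barrier is counted from the complex of the two partners; up to 0.5 kcal/mol counts as about the same. In the calculation this step has a barrier of 6.5 kcal/mol in the gas phase. For acetonitrile, the conductor-like model raises the barrier by 0.6 kcal/mol; SMD raises it by 0.5 kcal/mol: the second counts as about the same as in the gas phase. For toluene, the conductor-like model raises the barrier by 0.3 kcal/mol; SMD raises it by 0.2 kcal/mol: both count as about the same as in the gas phase. In the conductor-like model the barrier comes out about the same in acetonitrile and in toluene: 0.3 kcal/mol apart. By charge is meant the IAO charge. The labelled atoms are N6, C7 and C8 of the ylide and C9 and C4 of the alkene as drawn, and the bonds that change at them are C8-C9 and C7-C4, which form, C9-C4, which drops to a single bond, and C7-N6, drawn single on both sides. At the transition state the labelled atoms bear 0.20 e less charge, signs aside, than at the reactant end of the path. Take 100 steps computed alike whose labelled atoms bear over 0.10 e less charge, signs aside, at the transition state: acetonitrile in the conductor-like model lowers the barrier in 31 of them, leaves it about the same in 36 and raises it in 33; this step is among the 33 with the higher barrier; in SMD acetonitrile leaves this step's barrier about the same.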